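First look at what sits on the reacting atoms in `CS[c:1]1o[cH:6][cH:8][cH:5]1.COC(OC)[CH:3]=[O:9]>>COC(OC)[C@@H:3]1[C@@:1]2(SC)O[C@H:6]([CH:8]=[CH:5]2)[O:9]1`. C1 is a ring carbon of the furan and carries the methylthio group. It is bonded to the ring oxygen and to C5. C6 stands on the other side of that ring oxygen and carries a hydrogen, with C8 next to it. On the other partner, C3 is the aldehyde carbon, doubly bonded to O9, and it carries the dimethoxymethyl group.

The step drawn here, read from left to right, is a hetero-Diels-Alder reaction of a diene with a heterodienophile.

Two bonds form, C1-C3 and C6-O9. In the drawing, C3-O9 drops to a single bond, C1-C5 and C8-C6 drop to single bonds, and C5-C8 rises to a double bond. The ring oxygen stays as a bridge between C1 and C6. The transition state is endo, with the dimethoxymethyl group as reference, and its reacting atoms form a ring of six.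

How high should the climb be? The forecaster mistakenly reasoned that the methylthio group would make C1 the nucleophilic end (a donor on C1 gives that role to the far end, C6), and so expected C1 to pair with the electrophilic C3. It reasoned that the furan would pay for losing its delocalization. The forecaster thought, probably mistakenly, that a carbon-oxygen dienophile would give weaker new bonds than a carbon-carbon one (the new bonds are about as strong, but the carbonyl gives up a stronger π bond). It expected the strong new carbon-oxygen single bond to repay some of that cost. The product should then lie below the separated molecules on the electronic surface. The barrier should stand above that of an activated alkene dienophile.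

Now for the calculation: here the level is ωB97M-V/def2-TZVP//B3LYP-D3(BJ)/def2-SVP in the gas phase, energies are told in electronic energy and a barrier is measured from the separated molecules, save where something else is named. For the saddle point, the calculation has a barrier that comes to 21.0 kcal/mol in electronic energy above the separated molecules at ωB97M-V/def2-TZVP//B3LYP-D3(BJ)/def2-SVP in the gas phase. The blind forecast of 24.0 kcal/mol for the barrier in electronic energy above the separated molecules at ωB97M-V/def2-TZVP//B3LYP-D3(BJ)/def2-SVP in the gas phase turned out 3.0 kcal/mol too high.

Now the level of theory: one set of structures, the saddle point and the minima on both sides as optimised at B3LYP-D3(BJ)/def2-SVP, gives a barrier in electronic energy above the separated molecules in the gas phase of 18.9 kcal/mol at B3LYP-D3(BJ)/def2-SVP, 27.6 kcal/mol at B3LYP/6-31G(d), 23.6 kcal/mol at B3LYP-D3(BJ)/def2-TZVP, 22.6 kcal/mol at ωB97X-D/6-311+G(d,p) and 21.0 kcal/mol at ωB97M-V/def2-TZVP. Shift by shift, in electronic energy in the gas phase, the change from B3LYP-D3(BJ)/def2-SVP to B3LYP/6-31G(d)//B3LYP-D3(BJ)/def2-SVP raises the barrier, counted from the separated molecules, by 8.7 kcal/mol. Next, in electronic energy in the gas phase, the change from B3LYP-D3(BJ)/def2-SVP to B3LYP-D3(BJ)/def2-TZVP//B3LYP-D3(BJ)/def2-SVP raises the barrier, counted from the separated molecules, by 4.7 kcal/mol. Last of the three, in electronic energy in the gas phase, the change from B3LYP-D3(BJ)/def2-SVP to ωB97X-D/6-311+G(d,p)//B3LYP-D3(BJ)/def2-SVP raises the barrier, counted from the separated molecules, by 3.7 kcal/mol.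

Solvent models come last: the barrier, counted from the separated molecules, moves by 0.2 kcal/mol on the way from the gas phase into a conductor-like polarizable continuum model of acetonitrile, at B3LYP-D3(BJ)/def2-SVP, in electronic energy: the two values count as about the same; the barrier, counted from the separated molecules, moves by 0.4 kcal/mol on the way from the gas phase into the SMD (solvation model based on density) continuum model of acetonitrile, at B3LYP-D3(BJ)/def2-SVP, in electronic energy: the two values count as about the same. Two further continuum treatments follow: the barrier, counted from the separated molecules, moves by 0.1 kcal/mol on the way from the gas phase into a conductor-like polarizable continuum model of toluene, at B3LYP-D3(BJ)/def2-SVP, in electronic energy: the two values count as about the same; the barrier, counted from the separated molecules, moves by 0.7 kcal/mol on the way from the gas phase into the SMD (solvation model based on density) continuum model of toluene, at B3LYP-D3(BJ)/def2-SVP, in electronic energy: the two values count as about the same.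

The step ends with a reaction energy of 4.5 kcal/mol in electronic energy between the minima at the two ends of the path at ωB97M-V/def2-TZVP//B3LYP-D3(BJ)/def2-SVP in the gas phase. The same path shows a reaction energy of 11.4 kcal/mol in electronic energy between the minima at the two ends of the path at B3LYP-D3(BJ)/def2-SVP in the gas phase. The step also has a reaction energy of -1.7 kcal/mol in electronic energy between the separate, relaxed molecules of the two sides at ωB97M-V/def2-TZVP//B3LYP-D3(BJ)/def2-SVP in the gas phase. The blind forecast of -6.0 kcal/mol for the reaction energy in electronic energy between the separate, relaxed molecules of the two sides at ωB97M-V/def2-TZVP//B3LYP-D3(BJ)/def2-SVP in the gas phase turned out 4.3 kcal/mol too low.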